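In `CC(=O)[C:9]#[N+:4][O-:8].C[C:6]#[C:2]c1ccccn1>>CC(=O)[c:9]1[n:4][o:8][c:6](C)[c:2]1-c1ccccn1` the bonds that have to be made are C9-C2 and O8-C6, and no bond is drawn as broken outright. The step drawn here, read from left to right, is a 1,3-dipolar cycloaddition of a nitrile oxide to an alkyne. The nitrile oxide `CC(=O)[C:9]#[N+:4][O-:8]` is a chain of three atoms: C9 is triple-bonded to N4, N4 carries the formal positive charge, and O8, single-bonded to N4, carries the formal negative charge. C9 also bears an acetyl group, attached through its carbonyl carbon, and it has no hydrogen. The alkyne `C[C:6]#[C:2]c1ccccn1` is an internal one, with C6 triple-bonded to C2. C6 bears a methyl group. C2 bears a pyridine ring, attached through the ring carbon next to the pyridine nitrogen, so neither alkyne carbon has a hydrogen on it. The triple bond C9-N4 is drawn as a double bond in the product, and the triple bond C2-C6 is drawn as a double bond there as well. What is new in the product `CC(=O)[c:9]1[n:4][o:8][c:6](C)[c:2]1-c1ccccn1` is an isoxazole, a five-membered ring of C9, N4, O8, C6 and C2. In that ring O8 is bonded to both N4 and C6, N4 and O8 are free of formal charge, and the acetyl-bearing C9 and the pyridine-bearing C2 are neighbours. Barriers from the separated molecules, in electronic energy, in the gas phase, on geometries optimised at B3LYP-D3(BJ)/def2-SVP. The barrier of this step: 8.9 kcal/mol at B3LYP-D3(BJ)/def2-SVP; 11.8 kcal/mol at B3LYP-D3(BJ)/def2-TZVP; the move, +2.9 kcal/mol. The class's own record, 138 steps computed alike: a median move of +2.8 kcal/mol, eight of ten from +2.1 kcal/mol to +3.7 kcal/mol: this step lies inside that span. Take the barrier at B3LYP-D3(BJ)/def2-SVP of a next step computed alike and add the median of its class; the barrier at B3LYP-D3(BJ)/def2-TZVP should lie within 0.9 kcal/mol of that: of the steps counted, eight of ten or more bear that out. Taken as it is, this step's barrier at B3LYP-D3(BJ)/def2-SVP misses the one at B3LYP-D3(BJ)/def2-TZVP by 2.9 kcal/mol; adding the median gives 11.7 kcal/mol and leaves 0.1 kcal/mol: within the allowance. This step is itself among the 138 steps counted.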